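What sits on the atoms that react? The step as drawn is `CO[C:7]1=[CH:2][CH:1]=[CH:9]C1.FC(F)C[CH:8]=[O:4]>>CO[C@@:7]12C[C@@H:9]([CH:1]=[CH:2]1)[C@@H:8](CC(F)F)[O:4]2`. In `CO[C:7]1=[CH:2][CH:1]=[CH:9]C1`, a five-membered ring, C7 carries a methoxy group, and C9 stands at the other end of the chain C7, C2, C1, C9. In `[O:4]=[CH:8]CC(F)F`, the carbonyl carbon C8 carries a hydrogen and a methylene group, and that methylene group carries the difluoromethyl group. As drawn, from left to right, this step is a hetero-Diels-Alder reaction of a diene with a heterodienophile.

What has to change? C9-C8 forms, C7-O4 forms, C9-C1 drops to a single bond, C2-C7 drops to a single bond, C8-O4 drops to a single bond, and C1-C2 rises to a double bond. At the endo transition state, the reacting atoms form a ring of six atoms.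

What could be argued from the structures alone? The forecaster reasoned that the methoxy group pushes density onto C9. C9 should then attack C8, which the difluoromethyl group should make more electrophilic. That pairing should lower the barrier relative to an unsubstituted aldehyde with cyclopentadiene. The forecaster judged uncatalysed carbonyl cycloadditions to be demanding all the same. For the overall energy, the forecaster reasoned that trading a carbonyl pi bond and a carbon-carbon pi bond for two sigma bonds is less favourable than an all-carbon cycloaddition. The ketal-like centre at C7 should help, and the forecaster expected a downhill reaction.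

Before any number can be trusted, what exactly does it count? Unless the sentence names something else, read every energy as electronic energy at ωB97M-V/def2-TZVP on geometries from B3LYP-D3(BJ)/def2-SVP in the gas phase and every barrier as measured from the separated molecules. The calculation gives a barrier of 11.3 kcal/mol at ωB97M-V/def2-TZVP//B3LYP-D3(BJ)/def2-SVP in the gas phase, in electronic energy, above the separated molecules. The blind forecast of 21.0 kcal/mol for the barrier in electronic energy above the separated molecules at ωB97M-V/def2-TZVP//B3LYP-D3(BJ)/def2-SVP in the gas phase lies 9.7 kcal/mol over the calculated value.

Is that one number safe to quote alone? What happens if the structures stay and only the method of scoring them changes? Keeping the structures of the saddle point and of the minima on both sides as B3LYP-D3(BJ)/def2-SVP gave them, the barrier in electronic energy above the separated molecules in the gas phase is 8.4 kcal/mol at B3LYP-D3(BJ)/def2-SVP, 11.1 kcal/mol at M06-2X/6-311+G(d,p), 7.8 kcal/mol at PBE0-D3(BJ)/def2-TZVP, 13.2 kcal/mol at ωB97X-D/def2-TZVP and 11.3 kcal/mol at ωB97M-V/def2-TZVP. How large is each step away from the level that supplied the geometries? In electronic energy in the gas phase, the change from B3LYP-D3(BJ)/def2-SVP to M06-2X/6-311+G(d,p)//B3LYP-D3(BJ)/def2-SVP raises the barrier, counted from the separated molecules, by 2.7 kcal/mol. Likewise, in electronic energy in the gas phase, the change from B3LYP-D3(BJ)/def2-SVP to ωB97X-D/def2-TZVP//B3LYP-D3(BJ)/def2-SVP raises the barrier, counted from the separated molecules, by 4.8 kcal/mol. For the remaining alternative, in electronic energy in the gas phase, the change from B3LYP-D3(BJ)/def2-SVP to PBE0-D3(BJ)/def2-TZVP//B3LYP-D3(BJ)/def2-SVP moves the barrier, counted from the separated molecules, by 0.6 kcal/mol: the two values count as about the same.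

Where does the step lead? The path shows a reaction energy of -8.9 kcal/mol at ωB97M-V/def2-TZVP//B3LYP-D3(BJ)/def2-SVP in the gas phase, in electronic energy, between the minima at the two ends of the path. The same path also carries a reaction energy of -2.9 kcal/mol at B3LYP-D3(BJ)/def2-SVP in the gas phase, in electronic energy, between the minima at the two ends of the path. The step has a reaction energy of -17.1 kcal/mol at ωB97M-V/def2-TZVP//B3LYP-D3(BJ)/def2-SVP in the gas phase, in electronic energy, between the separate, relaxed molecules of the two sides. The blind forecast of -14.0 kcal/mol for the reaction energy in electronic energy between the separate, relaxed molecules of the two sides at ωB97M-V/def2-TZVP//B3LYP-D3(BJ)/def2-SVP in the gas phase lies 3.1 kcal/mol over the calculated value.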